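`O=c1o[cH:2][cH:9][cH:1][c:7]1F.CC(C)(C)[C:4]#[CH:8]>>CC(C)(C)[C:4]1=[CH:8][C@@H:2]2OC(=O)[C@@:7]1(F)[CH:1]=[CH:9]2`

`O=c1o[cH:2][cH:9][cH:1][c:7]1Cl.CC(C)(C)[C:4]#[CH:8]>>CC(C)(C)[C:4]1=[CH:8][C@@H:2]2OC(=O)[C@@:7]1(Cl)[CH:1]=[CH:9]2`

The two reactions shown share their class: either one, taken from left to right as drawn, is a Diels-Alder reaction of a 2-pyrone with an alkyne.

Fluorine in one, chlorine in the other: that is the single change between the two drawings, and the rest of the atoms carry the same labels. On the left-hand side of each reaction stand two molecules: the halogen-bearing pyrone of that member and an alkyne with a tert-butyl group on C4 and a hydrogen on C8. On the right-hand side stands one molecule, a bridged bicyclic lactone. C2 and C7 are its bridgeheads, linked by three bridges: the ring oxygen with the carbonyl carbon, C9 with C1, and C8 with C4. Two bonds are new in both members, C7-C4 and C2-C8. No link between two atoms is lost outright. C4-C8 drops to a double bond, C7-C1 and C9-C2 each drop to a single bond, and C1-C9 rises to a double bond. In the fluoro member the fluorine sits on C7 on both sides, and in the chloro member the chlorine sits on that atom, directly on a carbon whose bonds change. On the left, C7 is a ring carbon next to the carbonyl carbon. On the right, C7 is a bridgehead bonded to the halogen, the carbonyl carbon, C1 and C4.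

Structures are not part of the comparison: reactants and products are those optimised at B3LYP-D3(BJ)/def2-SVP for both levels; one definition serves both members: right-hand side less left-hand side, taken between the separate, relaxed molecules of the two sides; what is compared throughout is the electronic reaction energy in the gas phase; lower means more negative or less positive, and a lower member is named only where the two differ by more than 1.0 kcal/mol.

For the reaction energy at M06-2X/def2-TZVP the calculation returns -35.3 kcal/mol for the fluoro member and -29.5 kcal/mol for the chloro member, so that the fluoro member lies 5.8 kcal/mol lower.

At ωB97M-V/def2-TZVP the reaction energy of the fluoro member is -40.3 kcal/mol and that of the chloro member -35.0 kcal/mol; the fluoro member's reaction energy is the lower of the two, by 5.3 kcal/mol.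

The chloro member's reaction energy less the fluoro member's equals the energy of an exchange on paper, in which the chloro member's reaction runs forwards and the fluoro member's backwards.

Putting ωB97M-V/def2-TZVP in place of M06-2X/def2-TZVP shifts the fluoro member's reaction energy by -5.0 kcal/mol and the chloro member's by -5.5 kcal/mol; with its sign, the difference is +5.8 kcal/mol before and +5.3 kcal/mol after the change, 0.5 kcal/mol apart.

The count for this class covers 533 pairs built from 315 reactions: 0.5 kcal/mol is the median size of a difference's change, 4.8 kcal/mol that of a reaction energy's shift; in eight pairs out of ten the change is 0.8 kcal/mol or less; ranking is possible at M06-2X/def2-TZVP for 421 pairs: at ωB97M-V/def2-TZVP the ranking comes out the same in 389, opposite in none, too close to call in 32; this pair is part of that count.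

In the case of one more pair from this class, the difference at ωB97M-V/def2-TZVP can be put equal to the one at M06-2X/def2-TZVP, a rule that is off by 0.8 kcal/mol or less eight times out of ten; in 389 of the 421 ranked pairs the lower member stays the same; single reaction energies are shifted at least twice as much, 4.8 kcal/mol against 0.5 kcal/mol in the median; agreement between the two settings is counted; the accuracy of either level is a separate matter.

Carried over unchanged, this pair's difference would be off by 0.5 kcal/mol, within the 0.8 kcal/mol allowed; at M06-2X/def2-TZVP as at ωB97M-V/def2-TZVP, the lower reaction energy belongs to the fluoro member.

How often such an estimate holds was counted on some computed cases of the class; for further cases it may hold less often.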